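A: Start from the open chain, `CCOC(=O)/[CH:1]=[CH:9]/[CH:2]=[CH:6]\[CH:5]=[CH2:8]`. C1 carries the ethyl ester group and C8 is the free methylene end. Between them lie three double bonds, and the middle one, C6-C2, is drawn cis.
B: And the product?
A: `CCOC(=O)[C@@H:1]1[CH2:8][CH:5]=[CH:6][CH:2]=[CH:9]1`, a six-membered ring. C8-C1 forms. C8-C5, C6-C2 and C9-C1 each drop to a single bond, while C5-C6 and C2-C9 each rise to a double bond. C1 ends up saturated, still bearing the ester.
B: What would one say about the climb from the drawings alone?
A: The forecaster reasoned that the cis middle double bond would spare any prior isomerisation. It expected only rotations about the single bonds to be needed. The forecaster thought the ester's conjugation with the triene would steady the open form and add some cost. It also expected a polarising group at a terminus to ease the closure. The forecaster assumed the lowest reactant minimum would be the extended chain, so that coiling should add to the barrier.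
B: And the energy of reaction?
A: The forecaster argued that trading a pi bond for a sigma bond should release energy, but that the ester's lost conjugation would give part of it back.
B: Then fix the convention.
A: Here barriers are counted from the reactant at its lowest located minimum; unless something else is named they are given in electronic energy, in the gas phase, at ωB97M-V/def2-TZVP//B3LYP-D3(BJ)/def2-SVP. The saddle point, with the ester carbonyl s-cis to the C9-C1 bond, stands at a barrier in electronic energy above the reactant at its lowest located minimum at ωB97M-V/def2-TZVP//B3LYP-D3(BJ)/def2-SVP in the gas phase that comes to 30.2 kcal/mol.
B: On that height?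
A: The blind forecast of 28.0 kcal/mol for the barrier in electronic energy above the reactant at its lowest located minimum at ωB97M-V/def2-TZVP//B3LYP-D3(BJ)/def2-SVP in the gas phase came out 2.2 kcal/mol too low.
B: Is there another starting point?
A: Yes, the path itself supplies a barrier in electronic energy above the minimum at the reactant end of the path at ωB97M-V/def2-TZVP//B3LYP-D3(BJ)/def2-SVP in the gas phase that comes to 21.9 kcal/mol.
B: And other levels on the same geometries?
A: Side by side: with the saddle point and the minima on both sides kept as optimised at B3LYP-D3(BJ)/def2-SVP, the barrier in electronic energy above the reactant at its lowest located minimum in the gas phase comes to 28.4 kcal/mol at B3LYP-D3(BJ)/def2-SVP, 29.2 kcal/mol at B3LYP-D3(BJ)/def2-TZVP, 29.4 kcal/mol at ωB97X-D/def2-SVP and 30.2 kcal/mol at ωB97M-V/def2-TZVP. For the basis set, in electronic energy in the gas phase, the change from B3LYP-D3(BJ)/def2-SVP to B3LYP-D3(BJ)/def2-TZVP//B3LYP-D3(BJ)/def2-SVP moves the barrier, counted from the reactant at its lowest located minimum, by 0.8 kcal/mol, which counts as about the same. For the functional, in electronic energy in the gas phase, the change from B3LYP-D3(BJ)/def2-SVP to ωB97X-D/def2-SVP//B3LYP-D3(BJ)/def2-SVP moves the barrier, counted from the reactant at its lowest located minimum, by 1.0 kcal/mol, which counts as about the same.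
B: That leaves the two sides of the equation.
A: The ring closure ends with a -15.8 kcal/mol reaction energy in electronic energy between the separate, relaxed molecules of the two sides at ωB97M-V/def2-TZVP//B3LYP-D3(BJ)/def2-SVP in the gas phase. Regarding this quantity, the blind forecast of -14.0 kcal/mol for the reaction energy in electronic energy between the separate, relaxed molecules of the two sides at ωB97M-V/def2-TZVP//B3LYP-D3(BJ)/def2-SVP in the gas phase came out 1.8 kcal/mol too high, which counts as a hit.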